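In `COC(=O)CC[C@:3]1([Cl:2])[N:7]=[N:1]1>>COC(=O)CC[C:3][Cl:2].[N:7]#[N:1]`, the bonds to make and break are quickly named: C3-N7 and C3-N1 break, and the list of bonds to form stays empty. As drawn, from left to right, this step is a loss of dinitrogen from a diazirine to a carbene. What is the reactant? You are looking at a three-membered ring of C3, N7 and N1, with a double bond between the two nitrogens. What sits on C3 beyond those two nitrogens? You find chlorine, as Cl2, and a chain of two methylene groups that ends in a methyl ester group; C3 carries no hydrogen. Where do the nitrogens go? N7 and N1 leave as one molecule, `[N:7]#[N:1]`, and N7-N1 rises to a triple bond. What is new in the other product, `COC(=O)CC[C:3][Cl:2]`? The ring is gone, and C3 is now a divalent carbon with two neighbours, Cl2 and the chain. On geometries from B3LYP-D3(BJ)/def2-SVP throughout: electronic energies in the gas phase, with barriers from the reactant at its lowest located minimum. This step's barrier is 34.3 kcal/mol at B3LYP-D3(BJ)/def2-SVP and 35.1 kcal/mol at ωB97M-V/def2-TZVP: it moves by +0.8 kcal/mol. The class's own record, 57 steps computed alike: a median move of +1.5 kcal/mol, eight of ten from -0.2 kcal/mol to +2.7 kcal/mol: this step lies inside that span. A median move of +1.5 kcal/mol is less than the scatter around it: the allowance counts for more than the median; take the barrier at B3LYP-D3(BJ)/def2-SVP of a next step computed alike and add the median of its class; the barrier at ωB97M-V/def2-TZVP should lie within 1.7 kcal/mol of that: the sum lay that near in eight of ten or more of the steps counted. Taken as it is, this step's barrier at B3LYP-D3(BJ)/def2-SVP misses the one at ωB97M-V/def2-TZVP by 0.8 kcal/mol; once the median is added the distance is 0.7 kcal/mol (the sum: 35.8 kcal/mol): within the allowance. The 57 steps counted include this step.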